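`C[C@H:5]1[CH2:6][C:9](c2ccc([N+](=O)[O-])cc2)=[N:4]1>>C/[CH:5]=[N:4]\[C:9](c1ccc([N+](=O)[O-])cc1)=[CH2:6]`

`C[C@@H:5]1[CH2:6][C:9](c2c(F)c(F)c(F)c(F)c2F)=[N:4]1>>C/[CH:5]=[N:4]\[C:9](c1c(F)c(F)c(F)c(F)c1F)=[CH2:6]`

One class holds both reactions shown: taken from left to right as drawn, either one is a four-electron ring opening of a 1-azetine.

The 4-nitrophenyl member and the pentafluorophenyl member are numbered alike: N4, C5, C6 and C9 are the atoms of the azetine ring, and C5 bears a methyl group. The left-hand side of each reaction is a single molecule with a four-membered ring, in which the nitrogen is doubly bonded to the ring carbon that carries an aryl group. The right-hand side of each is a single open-chain molecule, in which the aryl ring is the one ring remaining. Both reactions change the same bonds. The C6-C5 bond breaks. N4-C5, drawn single on the left-hand side, rises to a double bond, and so does C6-C9. C9-N4 drops to a single bond. The chain on the right-hand side consists of the methyl group, C5, N4, C9 and C6 in that sequence, with C6 as a methylene end. The one group changed from one member to the other is the aryl group on C9. In the 4-nitrophenyl member, a nitro group stands on the ring carbon opposite the one attached to C9; in the pentafluorophenyl member, a fluorine atom stands on each of the other five ring carbons. On both sides of both reactions, the aryl group sits directly on C9, an atom whose bonds change, and its nitro group or fluorine atoms lie further off.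

For both members the reaction energy is taken between the reactant and the product, each at its lowest located minimum, right-hand side less left-hand side; at neither level is a structure relaxed again: reactants and products stand as optimised at B3LYP-D3(BJ)/def2-SVP; the four reaction energies are electronic energies, computed for the gas phase; reaction energies are ranked with their signs, the more negative being the lower, and not ranked at 1.0 kcal/mol or less apart.

Taken at B3LYP-D3(BJ)/def2-SVP, the reaction energy is -3.3 kcal/mol in the 4-nitrophenyl member's case and -3.4 kcal/mol in the pentafluorophenyl member's; neither is named as the lower, since 0.1 kcal/mol is too close to call.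

The 4-nitrophenyl member's reaction energy at ωB97M-V/def2-TZVP amounts to 0.9 kcal/mol, the pentafluorophenyl member's to -0.2 kcal/mol, so that the pentafluorophenyl member lies 1.1 kcal/mol lower.

The difference, the pentafluorophenyl member's reaction energy less the 4-nitrophenyl member's, is what a formal exchange would cost or give: the pentafluorophenyl member's reaction forwards together with the 4-nitrophenyl member's backwards.

As the level changes, the 4-nitrophenyl member's reaction energy shifts by +4.2 kcal/mol, the pentafluorophenyl member's by +3.2 kcal/mol; with its sign, the difference is -0.1 kcal/mol before and -1.1 kcal/mol after the change, 1.0 kcal/mol apart.

In this class, where 399 pairs of 336 reactions are counted, 0.8 kcal/mol is the median size of a difference's change, 5.2 kcal/mol that of a reaction energy's shift; in eight pairs out of ten the change is 1.6 kcal/mol or less; 308 pairs can be ranked at B3LYP-D3(BJ)/def2-SVP, and at ωB97M-V/def2-TZVP the ranking is unchanged in 261, reversed in none and lost, as too close, in 47; this pair is one of the pairs counted for the class.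

Given a further pair from this class, no correction is applied: the difference at B3LYP-D3(BJ)/def2-SVP is taken over at ωB97M-V/def2-TZVP, and eight times out of ten that misses by 1.6 kcal/mol or less; in 261 of the 308 ranked pairs the lower member stays the same; for a single reaction energy the median shift is 5.2 kcal/mol: at least twice a difference's 0.8 kcal/mol; the counts compare one setting with the other and give no verdict on either level.

Held against that rule, this pair's difference changes by 1.0 kcal/mol, within the rule's 1.6 kcal/mol; at B3LYP-D3(BJ)/def2-SVP no lower member can be named, while at ωB97M-V/def2-TZVP the pentafluorophenyl member lies lower.

How often such an estimate holds was counted on some computed cases of the class; for further cases it may hold less often.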